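On seeing `N(/N=C/c1c(cccc1)[CH:2]=[O:1])c1nc(cs1)-c1ccccc1.[CH:6]1=[C:5]([N:4]2CCC[C@H]2[C:10](=O)[OH:9])CCCC1>>c1(nc(-c2ccccc2)cs1)N/N=C/c1c([C@@H:2]([C@H:6]2/[C:5](=[N+:4]3\CCC[C@H]3[C:10](=O)[O-:9])CCCC2)[OH:1])cccc1`, the forecaster thought that the enamine carbon C6 should attack the aldehyde carbon C2, and that the carboxylic acid should deliver H9 to O1.

The drawing shows an addition of a proline enamine to an aldehyde.

Read the drawing with me before you go on. On the left you have the substrate with its aldehyde group, C2 doubly bonded to O1, and the cyclohexanone proline enamine, where C5 and C6 share a double bond and N4 sits on C5. H9 stands on O9 of the carboxylic acid. What has to change? Two bonds form, C2-C6 and O1-H9, and one breaks, H9-O9. You can also read that N4-C5 rises to a double bond, while C5-C6 and O1-C2 each drop to a single bond. In the product N4 carries the formal positive charge and O9 the formal negative charge.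

How high should the climb be? The forecaster judged the aryl aldehyde to be moderately electrophilic. It reasoned that the enamine should be a good donor. It expected no free ions to form. It assumed a weak contact between H9 and O1 in the reactants. The forecaster reasoned that these points should keep the barrier down. It expected charge separation and lost carbonyl conjugation to work against this, and it reasoned that ion pairing inside the molecule should offset much of the charge cost.

And the proton? The forecaster reasoned that formation of C2-C6 should come first, since O1 would become basic enough to take H9 only once that bond had substantially formed. It expected H9 to be shared at the saddle point but to stay nearer to O9. It expected H9-O9 to be stretched beyond a normal acid length. It also expected O1-H9 to be short for such a contact.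

Now the calculation.

A neural network potential named OrbMol v2 gave the energies and coordinates.

Gas-phase electronic energy is meant, measured from the partners' complex.

So how high is the climb? The calculation finds a 9.9 kcal/mol barrier. The blind forecast of 12.0 kcal/mol for the barrier was 2.1 kcal/mol too high. Read across the whole step and you get a reaction energy of -6.1 kcal/mol, between the two end minima. Only one starting arrangement and conformer of the partners was followed.

What does the saddle point look like? Begin with the carbons. GFN2-xTB supplied the Wiberg bond orders. The new contact shows C2-C6 of length 2.00 Å at the transition state, and the product has a C2-C6 distance of 1.57 Å at the product end. You can set beside that a bond order of 0.41 for C2-C6 at the saddle. Around this contact the structure carries a bond order of 1.33 for C5-C6, a bond order of 1.37 for N4-C5 and a bond order of 1.43 for O1-C2. On the carboxyl group you find a bond order of 1.24 for O9-C10.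

What about H9 itself? Its two contacts come with a bond order of 0.16 for O1-H9 and a bond order of 0.67 for H9-O9. Take the oxygen of the substrate now: the computed structure shows an O1-H9 separation of 1.49 Å in the transition structure, and the product has O1-H9 at 0.99 Å at the path's product end. The blind guess of 1.33 Å for O1-H9 in the transition structure turned out 0.16 Å too short. Then look at the other side of H9: the reactant shows an H9-O9 separation of 0.98 Å at the reactant end, and the saddle point shows H9-O9 of length 1.04 Å in the transition state. The guess of 1.12 Å for H9-O9 came out 0.08 Å too long. The potential stands in for ωB97M-V with def2-TZVPD. The energy of the saddle point was lowered by three tenths of a kcal/mol, a shift fitted to DFT on like steps. The electronic energies hold no zero-point energy, and a hydrogen moves in this step.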